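Question: how does `[CH3:3][C@H:6]1CC(=O)[NH:8]1` lose methane from its ring carbon C6, where on the path does the transition state lie, and how high is the barrier?

The reactant is a four-membered ring that holds a carbonyl carbon, a methylene carbon, C6 and the nitrogen N8. C6 carries the methyl carbon C3 and the hydrogen H6, and its ring neighbours are N8 on one side and the methylene carbon on the other. N8 bears one hydrogen and is also joined to the carbonyl carbon. The labelled reaction is `O=C1C[C@H:6]([CH3:3])[NH:8]1>>O=C1C[C-:6]=[NH+:8]1.[CH4:3]`. C3-C6 breaks, C6-H6 breaks and C3-H6 forms, so the methyl group leaves with H6 as methane. C6 keeps only its two ring bonds and is drawn with a negative charge next to a positively charged N8. The three reacting atoms C3, H6 and C6 form a three-membered ring at the transition state.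

What would one expect from the structures alone? The forecaster reasoned that two bonds are given up while only one is won. It reasoned that nothing in the reactant favours the loss of methane, so the step should cost a great deal of energy. The forecaster thought that the nitrogen next to C6 would ease the barrier only slightly. The forecaster argued that so costly a step should have a late transition state. It expected the bond to the methyl carbon to stretch first, since the methyl group would have to swing away to let H6 bridge. It expected the bond from C6 to H6 to break only after that. The forecaster pictured the bridging hydrogen as coupling both changes, so the path should have a single stage.

Two conventions come before the numbers: unless something else is named, an energy here is an electronic energy at B3LYP-D3(BJ)/def2-SVP in the gas phase, and a barrier is counted from the minimum at the reactant end of the path, and bond orders are Wiberg bond orders in the IAO basis.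

Now follow the path from the reactant end, and look at where the methyl carbon and H6 stand relative to C6. The calculation gives this near the start: 5% into the stretch of the path in which the bonds change, the electronic energy at B3LYP-D3(BJ)/def2-SVP in the gas phase stands at 58.9 kcal/mol above the minimum at the reactant end of the path; C3-H6 is 2.17 Å long (bond order 0.00), C6-H6 is 1.09 Å long (0.94), C3-C6 is 2.15 Å long (0.84).

Next, where is the top of the path? According to the calculation, the transition state lies at 33% of the stretch of the path in which the bonds change. On the position: the blind forecast that the transition state would be late does not hold: judged by how far the bond changes have come, the transition state is early.

How high is that top? The calculation gives an 86.7 kcal/mol barrier in electronic energy above the minimum at the reactant end of the path at B3LYP-D3(BJ)/def2-SVP in the gas phase. With the second functional on the same geometries it gives a 91.1 kcal/mol barrier in electronic energy above the minimum at the reactant end of the path at ωB97M-V/def2-TZVP//B3LYP-D3(BJ)/def2-SVP in the gas phase. On the height: the blind forecast of 90.0 kcal/mol for the barrier in electronic energy above the minimum at the reactant end of the path at B3LYP-D3(BJ)/def2-SVP in the gas phase came out 3.3 kcal/mol too high.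

Do the three bonds change one after another? By the calculated bond orders, C3-C6 is half changed at 37% of the stretch of the path in which the bonds change, C6-H6 is half changed at 40% of that stretch, and C3-H6 is half changed at 41% of that stretch. On the sequence: the blind forecast that C3-C6 would change before C6-H6 along the path stays open: the calculation does not settle it.

Does anything interrupt the path on its way? On its shape: the forecast that the path would run in one stage holds: the path has a single stage.

Finally look at the product end, at the distance of the methane from C6 and at the bond that H6 now holds. In the calculation, 98% into the stretch of the path in which the bonds change, the electronic energy at B3LYP-D3(BJ)/def2-SVP in the gas phase stands at 67.1 kcal/mol above the minimum at the reactant end of the path; C3-H6 is 1.10 Å long (bond order 0.91), C6-H6 is 2.01 Å long (0.06), C3-C6 is 2.85 Å long (0.06).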